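The frontier orbital energies of the two partners open this case, the reaction `C1CC1[C:5]#[N+:1][CH2-:6].[CH2:8]=[O:2]>>C1CC1[C:5]1=[N:1][CH2:6][O:2][CH2:8]1`, in which partner A is `[CH2-:6][N+:1]#[C:5]C1CC1`, which bears N1, C5 and C6, and partner B is `[CH2:8]=[O:2]`, which bears O2 and C8. For partner A the calculation places the HOMO of partner A at -5.3 eV at B3LYP-D3(BJ)/def2-SVP and the LUMO of partner A at -0.2 eV at B3LYP-D3(BJ)/def2-SVP. Partner B has the HOMO of partner B at -7.4 eV at B3LYP-D3(BJ)/def2-SVP and the LUMO of partner B at -1.3 eV at B3LYP-D3(BJ)/def2-SVP. Which occupied orbital lies closer to which empty one? Here the gap from the HOMO of partner A to the LUMO of partner B at B3LYP-D3(BJ)/def2-SVP, 4.0 eV, is smaller than the gap from the HOMO of partner B to the LUMO of partner A at B3LYP-D3(BJ)/def2-SVP, 7.2 eV.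

As drawn, from left to right, this step is a 1,3-dipolar cycloaddition of a nitrile ylide to a carbonyl group.

The drawn structures show what has to happen. In partner A, C5 carries a three-membered carbon ring and is triply bonded to N1, which bears the positive formal charge. N1 is joined to C6, a methylene end with the negative formal charge. In partner B, C8 is doubly bonded to O2. On the way to the product, C5-C8 and C6-O2 form, N1-C5 drops to a double bond, and C8-O2 drops to a single bond. The drawn product holds a five-membered ring containing both new bonds. The three-membered ring takes part in no bond change as drawn.

Three questions stay open: how far the new bonds have come at the saddle point, which partner gives electrons, and how high the barrier is.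

The optimised saddle point has a single imaginary frequency of 182i cm-1, and its geometry shows C5-C8 at 2.13 Å and C6-O2 at 2.57 Å at the transition state. The finished ring has C5-C8 measuring 1.51 Å at the product end of the path and C6-O2 measuring 1.43 Å. The bond orders are of Wiberg's kind, in the IAO basis and the charges are IAO charges, at B3LYP-D3(BJ)/def2-SVP. How far has each new bond travelled? Here C5-C8 has covered 28% of the way to its product bond order at the transition state, and C6-O2 has covered 12% of the way to its product bond order. The old carbonyl link stands at a bond order of 1.67 for C8-O2. Overall, the two forming bonds have made 20% of their change in bond order on average, and the transition state is early. As for the shape of the path, along the path the bonds change in one stage.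

Where do the electrons go? In the calculation, partner A has given up 0.26 e of charge at the transition state, and partner B has taken up 0.26 e of charge at the transition state.

Unless something else is named, barriers are counted from the separated molecules and given in free energy (harmonic, 1 M), in the gas phase, at ωB97M-V/def2-TZVP//B3LYP-D3(BJ)/def2-SVP. What does it cost to bend each partner into shape? Partner A takes an electronic distortion energy of partner A of 8.0 kcal/mol at B3LYP-D3(BJ)/def2-SVP in the gas phase. Partner B takes an electronic distortion energy of partner B of 4.2 kcal/mol at B3LYP-D3(BJ)/def2-SVP in the gas phase. Set against these stands an electronic interaction energy of -16.3 kcal/mol between the two distorted partners at the transition state at B3LYP-D3(BJ)/def2-SVP in the gas phase.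

How high is the climb, then? The calculation gives a barrier of 8.2 kcal/mol above the separated molecules, in free energy (harmonic, 1 M) at ωB97M-V/def2-TZVP//B3LYP-D3(BJ)/def2-SVP in the gas phase. Where does the step end? Its end point lies at a reaction energy of -50.6 kcal/mol between the separate, relaxed molecules of the two sides, in free energy (harmonic, 1 M) at ωB97M-V/def2-TZVP//B3LYP-D3(BJ)/def2-SVP in the gas phase.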